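Looking at `C[N:5]([CH2:2][CH:6]=[CH2:4])[C:7](C1OCCO1)=[CH2:9]` on the board, the forecaster thought at once of a shift in which six atoms trade their bonds around a ring. Let us draw what is given before we follow that thought. N5 carries a methyl group, the allyl chain that begins at C2, and the carbon C7. C7 in turn bears the dioxolane ring and the methylene end C9. The allyl chain runs from C2 through C6 to the terminal carbon C4. On the other side of the arrow stands `C/[N:5]=[C:7](\C1OCCO1)[CH2:9][CH2:4][CH:6]=[CH2:2]`. To get there, C9-C4 forms and N5-C2 breaks. In the drawing C7-N5 rises to a double bond, and so does C2-C6. C9-C7 drops to a single bond, and C6-C4 does likewise. The reacting atoms N5, C2, C6, C4, C9 and C7 close a ring of six at the saddle point, in a chair.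

Now the reasoning from the structures alone. The forecaster reasoned that the change from an enamine to an imine would release energy. It reasoned that such a driving force should push the transition state toward the reactant side, so the breaking bond was expected to be only somewhat stretched and the forming bond was expected to be still long. On the height of the climb, the forecaster argued that nitrogen should let go of its allyl carbon with some reluctance. In the forecaster's view the bond from nitrogen to carbon would be weakly polarised and the lone pair would already be shared with the enamine double bond. The forecaster judged that this should make the climb harder than in the oxygen analogue. The dioxolane group was thought to push few electrons either way, and the methyl group on nitrogen was expected to help a developing positive character only slightly. From these thoughts the forecaster concluded on a barrier, on two lengths and on an early saddle point.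

We turn to the calculation, and we begin with geometry. We follow the bond that has to go, starting with N5-C2 at 1.47 Å at the reactant end of the path. At the saddle point the optimised structure has N5-C2 at 1.96 Å at the transition state. For this breaking bond, the forecast of 2.03 Å for N5-C2 came out 0.07 Å too long, which counts as a hit. Across the ring lies the new carbon-carbon contact, and there we find C9-C4 at 2.19 Å. The forecast of 2.22 Å for C9-C4 came out 0.03 Å too long, which counts as a hit. For scale, the finished bond is C9-C4 at 1.55 Å at the product end of the path.

Lengths tell us where the atoms are; next we ask how much bonding each contact carries. A word on bookkeeping: the charges are IAO charges and the bond orders are of Wiberg's kind, in the IAO basis, at B3LYP-D3(BJ)/def2-SVP. Within the ring the analysis shows N5-C2 with a bond order of 0.50 at the transition state and C9-C4 with a bond order of 0.38. The four bonds that change only their order come in pairs. On the enamine side we have C7-N5 with a bond order of 1.39 and C9-C7 with a bond order of 1.45. On the allyl side we have C2-C6 with a bond order of 1.38 and C6-C4 with a bond order of 1.51. Turned into progress, N5-C2 has made 49% of its change in bond order, and C9-C4 has made 39% of its change in bond order. The six changes give a synchronicity of 0.89 at the transition state, and the path runs in one stage. Averaging over the pair, the two forming and breaking bonds have made 44% of their change in bond order on average at the transition state. As to where the saddle point lies along the way, the blind forecast that the transition state would be early does not hold: the transition state is central.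

What remains is the energy. Our convention for it: barriers are counted from the reactant at its lowest located minimum; unless something else is named they are given in electronic energy, in the gas phase, at ωB97M-V/def2-TZVP//B3LYP-D3(BJ)/def2-SVP. From one side of the arrow to the other, the calculation gives a reaction energy of -6.5 kcal/mol in electronic energy between the separate, relaxed molecules of the two sides at ωB97M-V/def2-TZVP//B3LYP-D3(BJ)/def2-SVP in the gas phase. The climb to the chair comes out as a barrier of 38.6 kcal/mol in electronic energy above the reactant at its lowest located minimum at ωB97M-V/def2-TZVP//B3LYP-D3(BJ)/def2-SVP in the gas phase. Against that number, the blind forecast of 29.0 kcal/mol for the barrier in electronic energy above the reactant at its lowest located minimum at ωB97M-V/def2-TZVP//B3LYP-D3(BJ)/def2-SVP in the gas phase came out 9.6 kcal/mol too low.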